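Bonds to make and break in `C/[C:2]([N:7]=[N+:8]=[N-:3])=[N:6]\c1ccc(-c2ccncc2)cc1>>C[c:2]1[n:7][n:8][n:3][n:6]1-c1ccc(-c2ccncc2)cc1`: N6-N3 has to form, and it is the only new bond. C2-N7 rises to a double bond, N6-C2 drops to a single bond and N7-N8 drops to a single bond. Nothing breaks outright, so the job is one new link plus a reshuffle along the chain.

The step drawn here, read from left to right, is an azide-tetrazole ring closure.

Reading the left side: C2 carries the methyl group, is double-bonded to N6 and singly bonded to N7. N7, N8 and N3 make up the azide chain, with the formal positive charge on N8 and the formal negative charge on N3, which is its free end. N6 carries a phenyl ring, and that ring bears a pyridine ring para to N6. None of the bonds of the methyl group or of the two rings changes. The product has a five-membered ring of four nitrogens and one carbon. The ring closes where N3 meets N6, and the methyl group stays on C2 while the aryl substituent stays on N6.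

Before any number goes in, the conventions: what follows is electronic energy at B3LYP-D3(BJ)/def2-SVP in the gas phase wherever nothing else is named, with each barrier counted from the minimum at the reactant end of the path. Likewise, charges are IAO charges and bond orders are Wiberg bond orders in the IAO basis.

How many stages does the path have? The path has a single stage.

Where on it does the transition state lie? The transition state lies at 34% of the stretch of the path in which the bonds change, and judged by how far the bond changes have come, the transition state is early.

How high does it stand? The calculation finds a barrier in electronic energy above the minimum at the reactant end of the path at B3LYP-D3(BJ)/def2-SVP in the gas phase that comes to 14.4 kcal/mol. Right beside it stands a barrier in electronic energy above the minimum at the reactant end of the path at ωB97M-V/def2-TZVP//B3LYP-D3(BJ)/def2-SVP in the gas phase that comes to 15.0 kcal/mol.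

What does N6-N3, the one new bond, look like along the way? At 51% of the stretch of the path in which the bonds change the electronic energy at B3LYP-D3(BJ)/def2-SVP in the gas phase is 13.1 kcal/mol above the minimum at the reactant end of the path, with N6-N3 at 1.96 Å (bond order 0.52). Then the same atoms, N6 and N3, once more: at 95% of that stretch the energy is -3.9 kcal/mol, with N6-N3 at 1.46 Å (bond order 1.08). At 95% of that stretch the path is not yet at its end: the energy there lies 7.2 kcal/mol above the minimum at the product end of the path. The step comes out with a reaction energy of -11.1 kcal/mol in electronic energy between the minima at the two ends of the path at B3LYP-D3(BJ)/def2-SVP in the gas phase.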